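`C/[N:9]=[N+:5](\C)[N-:1]C(=O)C(F)(F)F.C[C:7]#[CH:4]>>C[N:9]1[N:5](C)[N:1](C(=O)C(F)(F)F)[C:7](C)=[CH:4]1`

`C/[N:9]=[N+:5](\C)[N-:1]C(=O)C(F)(F)F.FC(F)[C:7]#[CH:4]>>C[N:9]1[N:5](C)[N:1](C(=O)C(F)(F)F)[C:7](C(F)F)=[CH:4]1`

Taken from left to right as drawn, the one reaction is a 1,3-dipolar cycloaddition of an azimine to an alkyne and so is the other.

In the methyl member and the difluoromethyl member alike, the left-hand side holds one azimine, a chain of N9, N5 and N1. N9 carries a methyl group and is drawn with a double bond to N5, which carries another methyl group and the formal positive charge; N1 carries the formal negative charge and a trifluoroacetyl group. Beside the azimine stands a terminal alkyne, whose triple bond joins C4, the carbon with the hydrogen, to C7. The right-hand side of each reaction is one neutral molecule with a ring of five atoms, running N9, N5, N1, C7, C4. Two bonds are new there: N9-C4 forms and N1-C7 forms. N9-N5 drops to a single bond, and C4-C7 drops to a double bond. No connection between two atoms is gone from the drawing; what is gone are the formal charges on N5 and N1.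

The one group that is changed stands on C7: a methyl group in the methyl member, a difluoromethyl group in the difluoromethyl member. On the left-hand side it sits on the alkyne carbon C7, on the right-hand side on the ring carbon C7, directly on an atom whose bonds change on both sides.

The structures of reactants and products were optimised once, in the gas phase, and both media use them; only the medium changes; the reaction energies stay electronic and at B3LYP-D3(BJ)/def2-SVP; reaction energies are ranked with their signs, the more negative being the lower, and not ranked at 1.0 kcal/mol or less apart; for both members the reaction energy is taken between the separate, relaxed molecules of the two sides, right-hand side less left-hand side.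

In the gas phase the methyl member shows a reaction energy of -64.5 kcal/mol, the difluoromethyl member one of -69.6 kcal/mol: a difference of 5.1 kcal/mol, and the difluoromethyl member lies lower.

The methyl member's reaction energy in a conductor-like polarizable continuum model of acetonitrile amounts to -54.8 kcal/mol, the difluoromethyl member's to -59.8 kcal/mol, so that the difluoromethyl member lies 5.0 kcal/mol lower.

The difference, the difluoromethyl member's reaction energy less the methyl member's, is what a formal exchange would cost or give: the difluoromethyl member's reaction forwards together with the methyl member's backwards.

On going from the gas phase to the conductor-like model of acetonitrile the reaction energy of the methyl member shifts by +9.7 kcal/mol, the one of the difluoromethyl member by +9.8 kcal/mol; the difference between the two changes by 0.1 kcal/mol, from -5.1 kcal/mol to -5.0 kcal/mol.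

The count for this class covers 570 pairs built from 377 reactions: a reaction energy shifts by 6.7 kcal/mol in the median, a difference by 1.4 kcal/mol (sizes only); eight in ten differences change by 3.1 kcal/mol at most; ranking is possible in the gas phase for 447 pairs: in the conductor-like model of acetonitrile the ranking comes out the same in 399, opposite in 4, too close to call in 44; that count includes this pair.

If the pair is a new one of this class, the difference in the conductor-like model of acetonitrile can be put equal to the one in the gas phase, a rule that is off by 3.1 kcal/mol or less eight times out of ten; in 399 of the 447 ranked pairs the lower member stays the same; single reaction energies are shifted at least twice as much, 6.7 kcal/mol against 1.4 kcal/mol in the median; whether the continuum model is right in itself, these counts do not say.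

This pair's own difference changes by 0.1 kcal/mol between the two settings, within the rule's 3.1 kcal/mol; the ranking is the same both times: the difluoromethyl member lies lower in the gas phase and in the conductor-like model of acetonitrile.

How often such an estimate holds was counted on some computed cases of the class; for further cases it may hold less often.

B3LYP-D3(BJ)/def2-SVP puts the gas-phase reaction energies too low: on the same geometries ωB97M-V/def2-TZVP gives -61.5 kcal/mol for the methyl member and -65.8 kcal/mol for the difluoromethyl member.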